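`Cl[c:9]1o[cH:4][cH:2][cH:5]1.O=C/[CH:7]=[CH:6]/c1ccco1`

On seeing the two structures, the forecaster thought of a cycloaddition in which both new sigma bonds would arise in a single transition state, though to unequal extents. The forecaster reasoned that the aldehyde group would draw electron density mainly from C6, so that C6 should be the more electrophilic end of the alkene. The forecaster judged that the unsubstituted furan terminus C4 should be the more nucleophilic end of the diene. The chlorine on C9 was expected to reduce the density at that terminus by induction. C4-C6 should therefore be the shorter of the two forming bonds at the transition state, and C9-C7 was expected to be clearly longer. For the barrier, the forecaster argued that the furan ring would pay a price for giving up its cyclic delocalization, and that the chlorine at the reacting terminus would add some repulsion toward the aldehyde side. The forecaster assumed that attraction between the furyl ring and the diene would return part of this cost. The transition state was expected to lie neither close to the reactants nor close to the product.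

The drawn structures fix the frame for the calculation. In the naming used from here on, partner A is `Cl[c:9]1[cH:5][cH:2][cH:4]o1`, which bears C2, C4, C5 and C9, and partner B is `O=C/[CH:7]=[CH:6]/c1ccco1`, which bears C6 and C7. The whole change reads `Cl[c:9]1o[cH:4][cH:2][cH:5]1.O=C/[CH:7]=[CH:6]/c1ccco1>>O=C[C@@H:7]1[C@:9]2(Cl)O[C@@H:4]([CH:2]=[CH:5]2)[C@H:6]1c1ccco1`. C9-C7 forms and C4-C6 forms, and the adduct carries the chlorine on the bridgehead C9 beside the oxygen bridge. C5-C2 rises to a double bond, while C7-C6 drops to a single bond. At the transition state the reacting atoms form a ring of six atoms, in the exo arrangement and with the aldehyde s-cis.

The geometry comes next, starting with the bond at the chlorinated carbon. The optimised saddle point has a C9-C7 distance of 2.24 Å at the transition state. On this distance, the forecast of 2.45 Å for C9-C7 was 0.21 Å too long. The other contact joins the unsubstituted furan carbon to the carbon that bears the furyl group, and the calculation finds a C4-C6 distance of 1.98 Å. The forecast of 2.15 Å for C4-C6 was 0.17 Å too long. At the far end of the path both contacts have become ordinary single bonds, with a C9-C7 distance of 1.58 Å at the product end of the path and a C4-C6 distance of 1.58 Å.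

How far has each bond come at the saddle point? For what follows, by bond order is meant the Wiberg bond order in the IAO basis, by charge the IAO charge, at B3LYP-D3(BJ)/def2-SVP. Counted bond by bond, C9-C7 stands at 39% of its change in bond order at the transition state, and C4-C6 stands at 55% of its change in bond order. For the pair, on average the two forming bonds stand at 47% of their change in bond order. As to where the saddle point lies along the path, the blind forecast that the transition state would be central holds: the transition state is central.

The energies remain. The convention is stated once: the level is PBE0-D3(BJ)/def2-TZVP//B3LYP-D3(BJ)/def2-SVP in the gas phase and the energies are given in electronic energy, unless something else is named; a barrier is counted from the separated molecules. Splitting the climb at the level of the geometry into its parts, the 24.5 kcal/mol of electronic energy to distort partner A, the 16.7 kcal/mol of electronic energy to distort partner B and the electronic interaction energy of -21.9 kcal/mol between them add up to the barrier of 19.3 kcal/mol in electronic energy above the separated molecules at B3LYP-D3(BJ)/def2-SVP in the gas phase. For the overall balance the computed result is a reaction energy in electronic energy between the separate, relaxed molecules of the two sides at PBE0-D3(BJ)/def2-TZVP//B3LYP-D3(BJ)/def2-SVP in the gas phase that comes to -6.8 kcal/mol. With the refined single-point energy the saddle point gives a barrier in electronic energy above the separated molecules at PBE0-D3(BJ)/def2-TZVP//B3LYP-D3(BJ)/def2-SVP in the gas phase that comes to 19.7 kcal/mol. Regarding the height of this climb, the blind forecast of 16.5 kcal/mol for the barrier in electronic energy above the separated molecules at PBE0-D3(BJ)/def2-TZVP//B3LYP-D3(BJ)/def2-SVP in the gas phase was 3.2 kcal/mol too low.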